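Study notes on one ring opening with two possible alkenes. Start with the reactant, `C[C:7]1=[CH:6][C:9](=O)[C@@H:4]1C1OCCO1`. The ring as drawn has four carbons, and it carries one carbonyl oxygen, one methyl group and a dioxolane ring, which has five atoms, two of them oxygens. Now the labels. C9 is the carbonyl carbon. C4 stands next to it, holds one hydrogen and bears the dioxolane ring directly. C7 holds the methyl group. C6 holds a hydrogen and sits between C7 and C9. C4 and C7 are also bonded, which closes the ring. The one ring double bond is C6-C7, and C4 is the stereocentre as drawn.

The step breaks one bond, C9-C4, and that opens the ring. The Z-alkene path is `C[C:7]1=[CH:6][C:9](=O)[C@@H:4]1C1OCCO1>>C/[C:7]([CH:6]=[C:9]=O)=[CH:4]/C1OCCO1`. The E-alkene path is `C[C:7]1=[CH:6][C:9](=O)[C@@H:4]1C1OCCO1>>C/[C:7]([CH:6]=[C:9]=O)=[CH:4]\C1OCCO1`. Both paths start from the same reactant and break the same bond. What differs is the name of the alkene at the end. The remaining changes can be read off either drawing. C6-C7 drops to a single bond. C7-C4 rises to a double bond. C9-C6 rises to a double bond, and C9 then has double bonds to C6 and to its oxygen. Now the alkene itself. In the Z-alkene product, the dioxolane ring and C6 stand on the same side of C7-C4. In the E-alkene product, the dioxolane ring and the methyl group share a side.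

Open questions: how long is C9-C4 at each transition state? How high is each barrier? Where does each transition state stand along its path?

Take the Z-alkene path to its saddle point, the optimised structure with C9-C4 measuring 2.19 Å at the Z-alkene transition state. The E-alkene path has its own saddle point, with C9-C4 measuring 2.13 Å at the E-alkene transition state.

Now the energies. Here the level is ωB97M-V/def2-TZVP//B3LYP-D3(BJ)/def2-SVP in the gas phase, energies are told in electronic energy and a barrier is measured from the reactant at its lowest located minimum, save where something else is named. Setting the two paths side by side, going from the E-alkene path to the Z-alkene path raises the barrier in electronic energy above the reactant at its lowest located minimum at ωB97M-V/def2-TZVP//B3LYP-D3(BJ)/def2-SVP in the gas phase by 4.2 kcal/mol, from 28.0 kcal/mol to 32.2 kcal/mol. On these barriers, the E-alkene path is favoured over the Z-alkene path, of the paths computed.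

What about the products, each taken against the reactant? The reaction energy in electronic energy between the reactant and the product, each at its lowest located minimum at ωB97M-V/def2-TZVP//B3LYP-D3(BJ)/def2-SVP in the gas phase on the E-alkene path, 2.7 kcal/mol, and that on the Z-alkene path, 1.9 kcal/mol, are about the same.

Back to the two transition states, one question at a time. A note for reading the atoms there: the charges are IAO charges and the bond orders are of Wiberg's kind, in the IAO basis, at B3LYP-D3(BJ)/def2-SVP. How do the two breaking bonds stand against each other? C9-C4 at the Z-alkene transition state, 2.19 Å, is longer than that bond at the E-alkene transition state, 2.13 Å. Where on its path does each saddle point lie? The Z-alkene transition state is late, while the E-alkene transition state is central. What do the two carbons of the breaking bond carry? At the carbonyl end, the charge on C9 at the E-alkene transition state, 0.39 e, is more negative than that at the Z-alkene transition state, 0.43 e. At the other end, the charge on C4 at the E-alkene transition state, -0.28 e, and that at the Z-alkene transition state, -0.29 e, are about the same.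

The geometry optimisations carry a barrier pair of their own: the barrier in electronic energy above the reactant at its lowest located minimum at B3LYP-D3(BJ)/def2-SVP in the gas phase on the E-alkene path, 25.8 kcal/mol, is lower than that on the Z-alkene path, 29.6 kcal/mol.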